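`CC(C)(C)[C@@:7]1(C(F)(F)F)[CH2:6][C:8](=O)[O:1]1`

Start with the drawing. The starting material is a four-membered ring holding one ring oxygen and a carbonyl carbon. C7 carries a tert-butyl group and a trifluoromethyl group, and its neighbours in the ring are the methylene carbon C6 and the ring oxygen O1. C8 is the carbonyl carbon, joined to C6 and to O1. The step as drawn is `CC(C)(C)[C@@:7]1(C(F)(F)F)[CH2:6][C:8](=O)[O:1]1>>CC(C)(C)[C:7](C(F)(F)F)=[O:1].O=[C:8]=[CH2:6]`. As drawn, from left to right, this step is a [2+2] cycloreversion of a beta-lactone to a ketene and a carbonyl compound. C6-C7 breaks and O1-C8 breaks. C6-C8 rises to a double bond, and C7-O1 rises to a double bond.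

For anyone who makes such rings, two questions come up. How high is the saddle point between the ring and the two fragments? And what becomes of that height when it is quoted as something other than bare electronic energy?

Energies are given in electronic energy at ωB97M-V/def2-TZVP//B3LYP-D3(BJ)/def2-SVP in the gas phase, unless something else is named, and a barrier is counted from the reactant at its lowest located minimum. This step faces a barrier of 58.5 kcal/mol in electronic energy above the reactant at its lowest located minimum at ωB97M-V/def2-TZVP//B3LYP-D3(BJ)/def2-SVP in the gas phase. The first correction a chemist adds is zero-point energy. With that included, the step has a barrier of 55.3 kcal/mol in electronic energy with zero-point energy above the reactant at its lowest located minimum at ωB97M-V/def2-TZVP//B3LYP-D3(BJ)/def2-SVP in the gas phase.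

Enthalpy is the next stop. The enthalpy of activation is the heat needed, at constant pressure, to take the reactant to the saddle point, with vibrations, rotations and translations counted in. For this step the calculation finds a barrier of 55.8 kcal/mol in enthalpy above the reactant at its lowest located minimum at ωB97M-V/def2-TZVP//B3LYP-D3(BJ)/def2-SVP in the gas phase.

Free energy comes next, and the harmonic treatment gives the step a barrier of 55.2 kcal/mol in free energy (harmonic, 1 atm) above the reactant at its lowest located minimum at ωB97M-V/def2-TZVP//B3LYP-D3(BJ)/def2-SVP in the gas phase. The standard state is a further choice inside that figure, and with the other one the step has a barrier of 55.2 kcal/mol in free energy (harmonic, 1 M) above the reactant at its lowest located minimum at ωB97M-V/def2-TZVP//B3LYP-D3(BJ)/def2-SVP in the gas phase. Low vibrational modes can be handled differently as well. With the low modes treated after Grimme, the step shows a barrier of 54.9 kcal/mol in free energy (low modes after Grimme, 1 atm) above the reactant at its lowest located minimum at ωB97M-V/def2-TZVP//B3LYP-D3(BJ)/def2-SVP in the gas phase. At the other standard state, that treatment gives a barrier of 54.9 kcal/mol in free energy (low modes after Grimme, 1 M) above the reactant at its lowest located minimum at ωB97M-V/def2-TZVP//B3LYP-D3(BJ)/def2-SVP in the gas phase.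

Each of these figures belongs to one and the same saddle point. Now the end of the path, where the ketone and the ketene lie. The step has a 27.0 kcal/mol reaction energy in electronic energy between the minima at the two ends of the path at B3LYP-D3(BJ)/def2-SVP in the gas phase. The step shows a 28.9 kcal/mol reaction energy in electronic energy between the minima at the two ends of the path at ωB97M-V/def2-TZVP//B3LYP-D3(BJ)/def2-SVP in the gas phase.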